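`n1c(-c2cc(cnc2N2C[C@@H]([C@@H]([NH:3][CH:6]3[CH2:5][CH2:4][CH2:7][CH2:2][CH2:1]3)CC2)O)C)onc1C`

Pyridine, oxadiazole, piperidine, cyclohexane: those are my rings. I follow the joins. The piperidine sits on the pyridine through its own nitrogen, at the carbon beside the pyridine nitrogen. The oxadiazole takes the next pyridine carbon, by a direct bond between ring carbons. The pyridine and the oxadiazole each carry a methyl group. The piperidine also carries a hydroxyl group. The carbon next to it in that ring holds N3. N3 is a secondary amine, and it bridges the piperidine and the cyclohexane.

Here is the drawing: `n1c(-c2cc(cnc2N2C[C@@H]([C@@H]([NH:3][CH:6]3[CH2:5][CH2:4][CH2:7][CH2:2][CH2:1]3)CC2)O)C)onc1C`

I trace the moving part. It runs C6-C5-C4-C7-C2-C1, and C1 bonds back to C6. That is the whole cyclohexane. No bond forms or breaks: this is a cyclohexane ring moving out of its chair. I check the ring atoms one by one. C6 holds N3. C1, C2, C4, C5 and C7 are plain methylene groups. In the chair, N3 on C6 is equatorial. The pyridine, the oxadiazole and the piperidine all lie outside the moving ring. Behind both geometries and energies stands a neural network potential, OrbMol v2. Before I open the results, I set down the blind forecast.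

The forecaster saw a nearly unstrained cyclohexane with a lone substituent and took the energetics to stay near those of the parent ring. It reasoned that leaving the chair meant crossing a half-chair-like region, where neighbouring bonds eclipse and some ring angles open. It judged that N3 began in its best position and could find a pseudo-equatorial site in the twist-boat, at little penalty. It pictured the piperidine swinging away by rotation about the bonds at N3. It placed any weak contact between the amine and the neighbouring hydroxyl group outside the moving ring, where it survived almost unchanged, and it treated the pyridine and oxadiazole portion as a spectator. It allowed gauche contacts to nudge the twist-boat slightly upward, and torsional crowding at C6 to raise the barrier slightly above the parent value.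

Now I turn to the calculation. A chair stands at the start and a twist-boat at the end. I check the ring itself. The ring's puckering amplitude is 0.57 Å in the chair, 0.59 Å at the top of the barrier and 0.79 Å in the twist-boat. Now the energies. Energies are gas-phase electronic energy, measured from the starting form. I read off an 11.1 kcal/mol barrier. One starting conformer lies behind the barrier. The second minimum sits 5.7 kcal/mol above the first. I also note a barrier of 5.4 kcal/mol for the way back. The potential approximates ωB97M-V with def2-TZVPD. I set the forecast beside these numbers. On the barrier the forecaster gave 10.6 kcal/mol, which is 0.5 kcal/mol too low. The guess of 5.7 kcal/mol for the end minus the start met the computed value. I mark where this step ends. The step ends short of the other chair, which was left out.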